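The question: which bonds change in this rearrangement of one molecule, and what barrier does the step have? The reaction as drawn is `N[CH:5]([C-:1]=[NH2+:8])[C:7](=O)O>>N/[CH:5]=[C:1](/[C:7](=O)O)[NH2:8]`. On C5 sit an amino group, one hydrogen and C7, the carbon of a carboxylic acid group; C5 is also joined to C1. C1 bears a formal negative charge and carries no hydrogen; its double bond runs to N8, which bears two hydrogens and a formal positive charge. The molecule as a whole is neutral. A class here gathers steps in which the same bonds change; in this step a carbon-carbon bond forms, a carbon-carbon bond breaks, a carbon-carbon single bond becomes a double bond and a carbon-nitrogen double bond becomes a single bond; its fellow members are steps that start from one molecule, from a public data set, recomputed here. The class takes in which changing bonds share an atom and leaves out all else in a structure; in size the members go up to 9 non-hydrogen atoms. Four labelled atoms take part: C1, C5, C7 and N8. C7-C5 breaks and C7-C1 forms in the same step, which takes the carboxylic acid group from C5 to the neighbouring carbon. C5-C1 rises to a double bond, and N8-C1 drops to a single bond. The ring of the reacting atoms at the saddle point has three members, C1, C5 and C7, with N8 outside it. The product `N/[CH:5]=[C:1](\[NH2:8])[C:7](=O)O` is an alkene: C5 now bears the amino group and a hydrogen, C1 bears the carboxylic acid group and N8 as a neutral amino group, and both formal charges are gone. In this class one molecule passes through the saddle point; its barriers here are measured from the minimum at the reactant end of the path, at B3LYP-D3(BJ)/def2-SVP, gas phase, on that level's own geometries and harmonic frequencies. Zero-point energy is what a molecule's vibrations keep at absolute zero; a barrier takes in its change from starting point to saddle point. The electronic barrier of this step, 22.0 kcal/mol, becomes 20.3 kcal/mol with zero-point energy: the correction amounts to -1.7 kcal/mol. The class is counted over 114 steps: their median correction is -1.7 kcal/mol, and four in five of them fall between -2.2 kcal/mol and -1.3 kcal/mol; the step told here lies inside that range. With only the electronic barrier of a further step in hand: take off 1.7 kcal/mol, keep 0.5 kcal/mol as margin; at least four of five counted steps lay inside. For this step the median correction gives 20.3 kcal/mol, the computed barrier 20.3 kcal/mol: a gap of 0.0 kcal/mol, inside the margin.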